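Begin with the drawing: `C[N:2]1[CH2:6][C@:7](C)(c2cccnc2)[C:5]1=O>>C[N:2]=[C:5]=O.C[C:7](c1cccnc1)=[CH2:6]`. In the reactant, N2 carries a methyl group, C5 carries the carbonyl oxygen, C6 is a methylene group, and C7 carries a methyl group and a pyridyl ring. The ring runs from N2 to C6, on to C7, on to C5 and back to N2. On the right of the arrow, C7-C5 breaks and C6-N2 breaks. C7-C6 rises to a double bond, and N2-C5 rises to a double bond. As drawn, from left to right, this step is a [2+2] cycloreversion of a beta-lactam to an alkene and an isocyanate.

What has to be known before anyone quotes a height for this step? Which kind of energy is meant? Where is the zero? Does one saddle point carry one number, or several, and what separates them? Each of these can be asked in turn.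

The level is ωB97M-V/def2-TZVP//B3LYP-D3(BJ)/def2-SVP in the gas phase, the energies are given in electronic energy and a barrier is counted from the reactant at its lowest located minimum, unless something else is named. The calculation gives this step a barrier of 60.7 kcal/mol at ωB97M-V/def2-TZVP//B3LYP-D3(BJ)/def2-SVP in the gas phase, in electronic energy, above the reactant at its lowest located minimum.

Is that number the whole account? What changes once zero-point energy is counted at both ends of the barrier? The step then shows a barrier of 57.4 kcal/mol at ωB97M-V/def2-TZVP//B3LYP-D3(BJ)/def2-SVP in the gas phase, in electronic energy with zero-point energy, above the reactant at its lowest located minimum. And with enthalpy as the measure? The same saddle point has a barrier of 57.9 kcal/mol at ωB97M-V/def2-TZVP//B3LYP-D3(BJ)/def2-SVP in the gas phase, in enthalpy, above the reactant at its lowest located minimum.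

The free energy of activation is the difference in Gibbs free energy between the saddle point and the reactant, at a stated temperature and standard state. With every mode treated alike, the step has a barrier of 56.2 kcal/mol at ωB97M-V/def2-TZVP//B3LYP-D3(BJ)/def2-SVP in the gas phase, in free energy (harmonic, 1 atm), above the reactant at its lowest located minimum.

A sceptic asks next what a different handling of the vibrations does to this figure. Handled that way, the step has a barrier of 56.9 kcal/mol at ωB97M-V/def2-TZVP//B3LYP-D3(BJ)/def2-SVP in the gas phase, in free energy (low modes after Grimme, 1 atm), above the reactant at its lowest located minimum.

One choice is still untested: does the standard state touch the result? On the molar scale, the harmonic treatment brings a barrier of 56.2 kcal/mol at ωB97M-V/def2-TZVP//B3LYP-D3(BJ)/def2-SVP in the gas phase, in free energy (harmonic, 1 M), above the reactant at its lowest located minimum. The low-mode treatment on that scale brings a barrier of 56.9 kcal/mol at ωB97M-V/def2-TZVP//B3LYP-D3(BJ)/def2-SVP in the gas phase, in free energy (low modes after Grimme, 1 M), above the reactant at its lowest located minimum.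

Where does the step lead, once the two products stand on the right? The step shows a reaction energy of 8.6 kcal/mol at B3LYP-D3(BJ)/def2-SVP in the gas phase, in electronic energy, between the minima at the two ends of the path. The calculation finds a reaction energy of 10.8 kcal/mol at ωB97M-V/def2-TZVP//B3LYP-D3(BJ)/def2-SVP in the gas phase, in electronic energy, between the minima at the two ends of the path.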